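Let us begin with what the forecaster could see: the drawn structures, the bonds that change, the level, the medium and the question asked, and nothing at all of what the calculation produced. We put the step on the board: `Fc1cc(F)cc([C:9]2=[C:1](C(F)(F)F)[CH2:4][N:2]=[N:5][CH2:6]2)c1>>Fc1cc(F)cc([C:9]([C:1](C(F)(F)F)=[CH2:4])=[CH2:6])c1.[N:2]#[N:5]`. The reactant contains a six-membered ring. Going round it we meet C9, C1, C4, N2, N5 and C6. C9 and C1 share the carbon-carbon double bond, N2 and N5 share the nitrogen-nitrogen double bond, and C4 and C6 are methylene carbons. C1 carries the trifluoromethyl group, and C9 carries the difluorophenyl group. Two bonds break, C4-N2 and C6-N5. On the right-hand side, C4-C1 and C9-C6 rise to double bonds, and C1-C9 drops to a single bond. The two nitrogens leave as dinitrogen.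

The step drawn here, read from left to right, is a retro-Diels-Alder loss of dinitrogen from a 3,6-dihydropyridazine to a diene.

The forecaster reasoned that dinitrogen would be an extremely stable fragment to lose. It reasoned that the diene would gain conjugation and that the step would release a great deal of energy. A fragmentation with that driving force should have a transition state resembling the reactant, and the breaking bonds should be stretched only moderately. The forecaster concluded that the saddle point would be early.

For the barrier, the forecaster reasoned that the nitrogens would simply go from a double bond to a triple bond. It judged that the electronic reorganisation would be smooth and that this should hold the barrier down. From that smoothness the forecaster inferred a figure for the barrier.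

The substituents were the next thing on its mind. The forecaster argued that the trifluoromethyl group on C1 would destabilise the allylic character developing at C4. C4-N2 should therefore lag slightly. The difluorophenyl group on C9 should stabilise partial charge developing at that end and should help C6-N5 stretch a bit further. The fluorines on the aryl ring were thought to dampen its donor ability, and the asymmetry should stay small. Both bonds were expected to stretch, with C6-N5 a little longer than C4-N2 at the saddle point.

Now we go to the calculation, which locates a saddle point with a single imaginary frequency of 535i cm-1. We take the bond next to the trifluoromethyl-bearing carbon and write down C4-N2 measuring 1.51 Å at the reactant end of the path, then C4-N2 measuring 1.84 Å at the transition state. The forecast of 2.02 Å for C4-N2 is 0.18 Å longer than the calculated value.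

For the other breaking bond, we write down C6-N5 measuring 1.50 Å at the reactant end of the path, then C6-N5 measuring 1.84 Å at the transition state. The forecast of 2.10 Å for C6-N5 is 0.26 Å longer than the calculated value.

How far have these bonds travelled, and what has happened in the rest of the ring? The bond orders are of Wiberg's kind, in the IAO basis and the charges are IAO charges, at B3LYP-D3(BJ)/def2-SVP. At the saddle point we find C4-N2 with a bond order of 0.57 at the transition state and C6-N5 with a bond order of 0.58. The carbon framework has C4-C1 with a bond order of 1.29, C9-C6 with a bond order of 1.28 and C1-C9 with a bond order of 1.46. Between the nitrogens stands N5-N2 with a bond order of 2.38. The two breaking bonds have made 40% of their change in bond order on average. On the position of the saddle point along the path, the blind forecast that the transition state would be early holds: the saddle point is early.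

What do the two bonds do relative to each other? C4-N2 and C6-N5 are about equally far along at the transition state. In the motion across the saddle point, C4-N2 makes up 49% of the stretching of the two breaking bonds in the imaginary mode, and C6-N5 makes up 51% of the stretching of the two breaking bonds in the imaginary mode. Along the path C4-N2 and C6-N5 change together, and the path has a single stage.

We also look at the two nitrogens. At the start we have -0.09 e on N5 at the reactant end of the path and -0.08 e on N2. At the saddle point we have -0.05 e on N5 at the transition state and -0.05 e on N2.

That leaves the energy, the last thing on our board. The level is ωB97X-D/def2-TZVP//B3LYP-D3(BJ)/def2-SVP in the gas phase and the energies are given in electronic energy, unless something else is named; a barrier is counted from the reactant at its lowest located minimum. We open with a -34.3 kcal/mol reaction energy in electronic energy between the separate, relaxed molecules of the two sides at ωB97X-D/def2-TZVP//B3LYP-D3(BJ)/def2-SVP in the gas phase.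

Two continuum media come next. Going from the gas phase to the SMD (solvation model based on density) continuum model of toluene at B3LYP-D3(BJ)/def2-SVP, in electronic energy, raises the barrier, counted from the reactant at its lowest located minimum, by 1.6 kcal/mol. Going from the gas phase to the SMD (solvation model based on density) continuum model of acetonitrile at B3LYP-D3(BJ)/def2-SVP, in electronic energy, raises the barrier, counted from the reactant at its lowest located minimum, by 2.7 kcal/mol.

Now for the height of the climb across the functionals. With the saddle point and the minima on both sides kept as optimised at B3LYP-D3(BJ)/def2-SVP, the barrier in electronic energy above the reactant at its lowest located minimum in the gas phase comes to 10.4 kcal/mol at B3LYP-D3(BJ)/def2-SVP, 11.4 kcal/mol at M06-2X/6-311+G(d,p), 11.5 kcal/mol at M06-2X/def2-TZVP, 13.8 kcal/mol at ωB97X-D/6-311+G(d,p) and 13.8 kcal/mol at ωB97X-D/def2-TZVP. The blind forecast of 31.0 kcal/mol for the barrier in electronic energy above the reactant at its lowest located minimum at ωB97X-D/def2-TZVP//B3LYP-D3(BJ)/def2-SVP in the gas phase lies 17.2 kcal/mol over the calculated value.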